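What did the forecaster have to go on? It saw the drawn structures, the list of bonds that change, the level of theory and the medium. It saw no number from any calculation.

What do the structures show? The reactants are `CC1C[CH2:3][CH:6]1[CH3:9]`, a four-membered carbon ring with two methyl groups, and `[NH:8]=[CH2:5]`. The product is one open chain, `CC(C[CH2:3][CH2:5][NH2:8])[CH:6]=[CH2:9]`. Between the two sides C5-C3 forms and N8-H9 forms, while C3-C6 breaks and C9-H9 breaks. C6-C9 rises to a double bond, and C5-N8 drops to a single bond. The six reacting atoms H9, C9, C6, C3, C5 and N8 form a ring at the transition state.

How did the forecaster reason toward a barrier? It reasoned that the ring bond would play the part of a pi bond in an ene-type addition. The forecaster argued that using up a sigma bond should be costly. It expected the opening of the small ring to take away some of that cost, and it expected the rest of the cost to remain. The forecaster thought that the nitrogen would accept the hydrogen willingly and that the imine carbon would accept the ring carbon reasonably well.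

How did it reason toward the look of the transition state? The forecaster judged that the reaction should release energy through the opening of the ring, while it thought the count of bonds would otherwise balance. From this it guessed a transition state neither early nor late. It expected the ring bond to be about as much broken as kept, and it expected the hydrogen to sit roughly between its two partners.

What does the saddle point look like? The calculation gives C5-C3 at 2.38 Å and N8-H9 at 1.45 Å and C3-C6 at 2.34 Å and C9-H9 at 1.25 Å at the transition state.

How far has each bond changed there? A word on terms comes in here: by bond order is meant the Wiberg bond order in the IAO basis, by charge the IAO charge, at B3LYP-D3(BJ)/def2-SVP on the data set's geometries. On the two forming bonds: C5-C3 stands at 35% of its change in bond order at the transition state, and N8-H9 stands at 35% of its change in bond order. On the two breaking bonds: C3-C6 stands at 55% of its change in bond order, and C9-H9 stands at 41% of its change in bond order. For the ring bond and the new carbon-carbon bond, C3-C6 is further along than C5-C3 at the transition state. Across the four, on average the four forming and breaking bonds stand at 42% of their change in bond order at the transition state. The calculation also gives a synchronicity of 0.90 at the transition state.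

What of the two bonds that change their order? At the saddle point the calculation finds C6-C9 with a bond order of 1.32 at the transition state and C5-N8 with a bond order of 1.61.

Where does the charge sit? The calculation puts a charge of -0.37 e on C3, a charge of 0.21 e on H9 and a charge of -0.44 e on N8.

How are the energies counted? The convention is this: unless something else is named, an energy here is an electronic energy at B3LYP-D3/TZVP in the gas phase, and a barrier is counted from the separate reactants, each as the data set optimised it on its own. The energies are the RGD1 data set's own, at B3LYP-D3/TZVP; the set assigned the saddle point to this reaction with a trained classifier and reports no path followed from it at a DFT level; bond orders and charges are ours, at B3LYP-D3(BJ)/def2-SVP on the data set's geometries.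

How high is the climb? The calculation gives a barrier of 69.3 kcal/mol in electronic energy at B3LYP-D3/TZVP in the gas phase (above the separate reactants, each as the data set optimised it on its own).

What separates the two sides? The calculation gives a reaction energy of -23.1 kcal/mol in electronic energy at B3LYP-D3/TZVP in the gas phase (between the molecules of the two sides, each as the data set optimised it on its own).

And the way back? The calculation gives a reverse barrier in electronic energy at B3LYP-D3/TZVP in the gas phase (above the product as the data set optimised it on its own) that comes to 92.3 kcal/mol.

What became of the forecast, item by item? On the barrier: the blind forecast of 42.0 kcal/mol for the barrier in electronic energy at B3LYP-D3/TZVP in the gas phase (above the separate reactants, each as the data set optimised it on its own) lies 27.3 kcal/mol under the calculated value.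

On the ring bond: the blind forecast of 2.15 Å for C3-C6 at the transition state is 0.19 Å shorter than the calculated value.

On the bond from nitrogen to hydrogen: the forecast of 1.35 Å for N8-H9 is 0.10 Å shorter than the calculated value and counts as a hit.

On the position of the transition state: the blind forecast that the transition state would be central holds: this is a central transition state. A second calculation, at the more reliable ωB97M-V/def2-TZVP//B3LYP-D3(BJ)/def2-SVP and with each molecule at its lowest located minimum, gives this step a forward barrier of 78.4 kcal/mol.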